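Which bonds does the step below make and break between its two molecules, and how far does the calculation correct its reaction energy?

In the first reactant, `N#Cc1ccc([C:3]#[N+:4][S-:7])cc1`, C3 carries a para-cyanophenyl group and is triple-bonded to N4, and the chain ends at S7, with the formal positive charge on N4 and the formal negative charge on S7. The second reactant, `C[C:6]#[C:9]Br`, is an alkyne whose triple bond joins C6 and C9, with a methyl group on C6 and a bromine atom on C9. The product side is a single molecule, `C[c:6]1[c:3](-c2ccc(C#N)cc2)[n:4][s:7][c:9]1Br`.

The step drawn here, read from left to right, is a 1,3-dipolar cycloaddition of a nitrile sulfide to an alkyne.

Two bonds form. C3-C6 forms between the carbon bearing the para-cyanophenyl group and the carbon bearing the methyl group. S7-C9 forms between the sulfur atom and the carbon bearing the bromine atom. The drawing marks no bond as broken outright. C3-N4 is a triple bond in the first reactant and C6-C9 is a triple bond in the second; in the product each of the two is a bond of the new ring and neither is a triple bond. That ring is an isothiazole, a five-membered ring with a nitrogen atom and a sulfur atom side by side. The formal charges on N4 and S7 are gone in the product, which is drawn neutral.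

Everything here is at B3LYP-D3(BJ)/def2-SVP in the gas phase, the geometries and harmonic frequencies too; the class is one in which two molecules become one; the two reaction energies told here are taken between the separate, relaxed molecules of the two sides, as the product side's energy less the reactant side's. For this step the calculation gives a reaction energy of -80.9 kcal/mol in electronic energy and of -77.2 kcal/mol with zero-point energy: its correction is +3.7 kcal/mol. Joining two molecules into one turns part of their free motion into vibrations; each vibration holds zero-point energy even at absolute zero, and the product side carries more of that energy. Class aside, over 22,029 computed steps in which two molecules become one, none larger than 28 non-hydrogen atoms, +4.5 kcal/mol is the median correction, and from +3.4 kcal/mol to +5.6 kcal/mol lie four in five; for a similar step of a class not counted here: add 4.5 kcal/mol to its electronic reaction energy; margin 1.1 kcal/mol. That count is mostly of cycloadditions, though, and a whole class of any kind can lie outside its margin. For the 396 steps counted in this class alone the correction has a median of +4.1 kcal/mol and spans +3.6 kcal/mol to +4.8 kcal/mol in four cases of five; this step's own correction lies inside that range. To estimate the reaction energy with zero-point energy of a further step of this class, add 4.1 kcal/mol to its electronic reaction energy and allow 0.7 kcal/mol (how far that range reaches from its median); neither margin says how accurate a reaction energy is at this level: each measures the spread of the correction. Here the rule by the count of molecules yields -76.4 kcal/mol and the calculation -77.2 kcal/mol: a gap of 0.8 kcal/mol, inside that rule's margin of 1.1 kcal/mol. The class's rule, worked likewise: -80.9 kcal/mol plus 4.1 kcal/mol gives -76.8 kcal/mol, 0.4 kcal/mol from the computed -77.2 kcal/mol, inside the class's margin of 0.7 kcal/mol; on this step the class's rule is the closer of the two. With the geometries unchanged, a better level, ωB97M-V/def2-TZVP, gives this step an electronic reaction energy of -89.4 kcal/mol.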